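`[Rh+2:5]<-1<-2<-3<-4([O:2]C(C)=[O:6])(<-[c-]5(C)[c]4(C)[c]1(C)[c]2(C)[c]35C)<-[n:3]1ccccc1-c1n(nn[cH:1]1)-c1ccccc1`

Across this step N3 and O2 stay on Rh5, and the pyridine stays joined to the triazole ring. The step is drawn as follows: `[Rh+2:5]<-1<-2<-3<-4([O:2]C(C)=[O:6])(<-[c-]5(C)[c]4(C)[c]1(C)[c]2(C)[c]35C)<-[n:3]1ccccc1-c1n(nn[cH:1]1)-c1ccccc1>>[Rh+2:5]<-1<-2<-3<-4<-5(<-[c]6([c]1([c]4([c]3(C)[c-]26C)C)C)C)([c:1]1nnn(c1-c1cccc[n:3]15)-c1ccccc1)<-[O:2]=C(C)[OH:6]`

What happens here is a carbon-hydrogen cleavage at rhodium in which a bound carboxylate takes the hydrogen. In the drawing Rh5-C1 and H1-O6 form while C1-H1 breaks. Both energies and geometries stem from a neural network potential, OrbMol v2. The ligands on Rh5 at the start include pentamethylcyclopentadienyl and acetate. N3 belongs to the pyridine, O2 and O6 belong to the acetate, and C1 with its H1 belongs to the triazole ring, whose carbon beside C1 carries the pyridine. A phenyl group sits on the nitrogen next to that carbon, and the new bond closes a metallacycle holding Rh5, N3 and C1. Though it is not drawn, at the start C1 is in contact with Rh5. The complex is a singly charged cation, taken without a counterion. This is a single step of the cycle, from a complex taken as already formed. The start is the form with one arm of the carboxylate free, and the cost of reaching it from the chelate is left out.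

The forecaster was given a note on the starting form, the drawing and the kind of step, and no number, and it took the metal for a crowded, electron-poor cationic centre whose acetate left O6 free to act as an internal base. It reasoned that the contact of C1 with Rh5 placed H1 near both the metal and O6 from the outset, asking for little reorganization, although part of the stabilization from that contact had to be given up. It judged C1 unusually acidic, sitting in an electron-poor ring beside nitrogen, and it saw the pyridine tether setting up a metallacycle with little strain. Proton transfer through a cyclic arrangement, with acetate held on the metal through O2, therefore looked easy to it, and it settled on a moderate barrier, under that of an ordinary arene yet still the price of real bond cleavage in a crowded pocket. For the saddle point it pictured Rh5-C1 almost fully formed and C1-H1 clearly stretched, with H1 still nearer C1 than O6 in a fairly early transfer. For the overall energy it weighed a strong metal-carbon bond gained against an anionic acetate traded for a weaker neutral acid held through its carbonyl oxygen, and it judged that these nearly cancelled, leaving the step slightly uphill.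

OrbMol v2 aims to copy ωB97M-V/def2-TZVPD; a small network trained at this level on like steps corrected the electronic energies. The electronic energies contain no zero-point energy, while a hydrogen moves in this step. The measure is gas-phase electronic energy, from the first minimum. The calculation places a saddle point 9.8 kcal/mol above the start on the path. One initial conformer underlies the barrier. For the barrier the guess stood at 15.0 kcal/mol, 5.2 kcal/mol too high. The step ends 6.0 kcal/mol below its start, and the profile gives 15.8 kcal/mol for the reverse step. For the end minus the start the guess came to 2.0 kcal/mol, 8.0 kcal/mol too high.

The geometry of the reacting centre comes next. In the reactant form Rh5-C1 is 2.59 Å, at the transition state 2.20 Å, in the product form 2.00 Å. The forecast of 2.20 Å for Rh5-C1 in the transition state met the computed value. C1-H1 is 1.08 Å in the reactant form and 1.33 Å in the transition structure. The guess of 1.33 Å for C1-H1 in the transition state met the computed value. H1-O6 is 1.31 Å at the saddle and 0.98 Å in the product form. The angle C1-H1-O6 is 170° in the transition state. Rh5-O2 measures 2.09 Å at the saddle, against 2.05 Å in the reactant form and 2.15 Å in the product form, and Rh5-N3 runs from 2.13 Å through 2.13 Å at the transition state to 2.15 Å. The angle O2-Rh5-C1 measures 98° at the saddle, and the angle N3-Rh5-C1 moves from 78° in the transition structure to 77° in the product form.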